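Which bonds have to be made and broken in `CC/[CH:1]=[N+:6](/C)[O-:2].C1C[CH:9]=[CH:5]1>>CC[C@@H:1]1[N:6](C)[O:2][C@H:9]2CC[C@@H:5]12`? Two bonds form, C1-C5 and O2-C9. C1-N6 drops to a single bond, and C5-C9 drops to a single bond. Nothing has to break outright. What carries these bonds? On the left you have a chain of three atoms, C1, N6 and O2, with a formal plus charge on N6 and a formal minus charge on O2; an ethyl group stands on C1 and a methyl group on N6. On the right you have C5 and C9, doubly bonded inside a four-membered ring. As drawn, from left to right, this step is a 1,3-dipolar cycloaddition of a nitrone to an alkene.

Where do the structures come from? The saddle point and the minima on both sides were optimised at B3LYP-D3(BJ)/def2-SVP. At the saddle point the reacting atoms form a ring of five atoms, and its shape is endo. Every other level you meet here is a single point on those geometries.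

So here are your questions. How high is the barrier at the geometry's own level? What do the other levels give for this one saddle point? How far does each number lie from the first?

The setting, unless another is named: electronic energy, B3LYP-D3(BJ)/def2-SVP, the gas phase, with a barrier measured from the separated molecules. The saddle point comes with a barrier of 10.8 kcal/mol in electronic energy above the separated molecules at B3LYP-D3(BJ)/def2-SVP in the gas phase. The first single point on those geometries returns a barrier of 12.7 kcal/mol in electronic energy above the separated molecules at ωB97X-D/def2-SVP//B3LYP-D3(BJ)/def2-SVP in the gas phase. From the second single point you get a barrier of 15.6 kcal/mol in electronic energy above the separated molecules at ωB97X-D/6-311+G(d,p)//B3LYP-D3(BJ)/def2-SVP in the gas phase.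

What about the step as a whole? The calculation starts from a -36.0 kcal/mol reaction energy in electronic energy between the separate, relaxed molecules of the two sides at B3LYP-D3(BJ)/def2-SVP in the gas phase. The first single point returns a -42.3 kcal/mol reaction energy in electronic energy between the separate, relaxed molecules of the two sides at ωB97X-D/def2-SVP//B3LYP-D3(BJ)/def2-SVP in the gas phase. The second brings a -37.3 kcal/mol reaction energy in electronic energy between the separate, relaxed molecules of the two sides at ωB97X-D/6-311+G(d,p)//B3LYP-D3(BJ)/def2-SVP in the gas phase.

Now back to the saddle point, with the shifts in the same order. Going from B3LYP-D3(BJ)/def2-SVP to ωB97X-D/def2-SVP//B3LYP-D3(BJ)/def2-SVP, in electronic energy in the gas phase, raises the barrier, counted from the separated molecules, by 1.9 kcal/mol. For the second single point, going from B3LYP-D3(BJ)/def2-SVP to ωB97X-D/6-311+G(d,p)//B3LYP-D3(BJ)/def2-SVP, in electronic energy in the gas phase, raises the barrier, counted from the separated molecules, by 4.8 kcal/mol.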